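Student: How much does the barrier of this step depend on the level of theory I pick?

Tutor: Start with the groups on the reacting atoms, as drawn here: `C[C@@:5]1(c2ccc([N+](=O)[O-])cc2)[CH:8]=[CH:3][CH2:2][S:6]1(=O)=O>>C/[C:5](c1ccc([N+](=O)[O-])cc1)=[CH:8]/[CH:3]=[CH2:2].O=[S:6]=O`. C5 carries a methyl group and a phenyl ring with a nitro group at its para position, and it is bonded to S6 and to C8. S6 carries two oxygens beside its bonds to C5 and C2. C2 is a methylene, while C8 and C3 each hold one hydrogen and share the double bond of the ring. The atoms S6, C5, C8, C3 and C2 make up a five-membered ring.

On the right, C5, C8, C3 and C2 make up an open chain, and S6 stands apart with its two oxygens. Reading the two sides against each other, two bonds break, C5-S6 and C2-S6. C5-C8 rises to a double bond, C3-C2 rises to a double bond, and C8-C3 drops to a single bond.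

The step drawn here, read from left to right, is a cheletropic loss of sulfur dioxide from a 3-sulfolene to a diene.

The saddle point of this step and the minima on both sides were optimised at B3LYP-D3(BJ)/def2-SVP. Every other level here is a single point on those structures. Two questions are open. How high is the barrier at each level, and how far does the number differ from one level to the next?

Barriers are counted from the reactant at its lowest located minimum; unless something else is named they are given in electronic energy, in the gas phase, at B3LYP-D3(BJ)/def2-SVP.

Take the change of basis set first: going from B3LYP-D3(BJ)/def2-SVP to B3LYP-D3(BJ)/def2-TZVP//B3LYP-D3(BJ)/def2-SVP, in electronic energy in the gas phase, raises the barrier, counted from the reactant at its lowest located minimum, by 3.7 kcal/mol. Now take the level that differs in both functional and basis set: going from B3LYP-D3(BJ)/def2-SVP to ωB97X-D/def2-TZVP//B3LYP-D3(BJ)/def2-SVP, in electronic energy in the gas phase, raises the barrier, counted from the reactant at its lowest located minimum, by 13.1 kcal/mol.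

For the barriers themselves, keeping the structures of the saddle point and of the minima on both sides as B3LYP-D3(BJ)/def2-SVP gave them, the barrier in electronic energy above the reactant at its lowest located minimum in the gas phase is 18.4 kcal/mol at B3LYP-D3(BJ)/def2-SVP, 22.1 kcal/mol at B3LYP-D3(BJ)/def2-TZVP and 31.5 kcal/mol at ωB97X-D/def2-TZVP.

One more question remains, and it concerns the two ends of the step instead of the saddle point. What energy separates the reactant `C[C@@]1(c2ccc([N+](=O)[O-])cc2)C=CCS1(=O)=O` from the products `C=C/C=C(/C)c1ccc([N+](=O)[O-])cc1` and `O=S=O`? Taken in the same order of levels, the step has a reaction energy of 6.1 kcal/mol in electronic energy between the separate, relaxed molecules of the two sides at B3LYP-D3(BJ)/def2-SVP in the gas phase. Next comes a reaction energy of 7.7 kcal/mol in electronic energy between the separate, relaxed molecules of the two sides at B3LYP-D3(BJ)/def2-TZVP//B3LYP-D3(BJ)/def2-SVP in the gas phase. The third value is a reaction energy of 11.5 kcal/mol in electronic energy between the separate, relaxed molecules of the two sides at ωB97X-D/def2-TZVP//B3LYP-D3(BJ)/def2-SVP in the gas phase.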